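`[Pd+:3](<-[P:2](C(C)(C)C)(C(C)(C)C)C(C)(C)C)([c:4]1c2ccc(cc2nn1C)N/C(=C1\C(C=C(C)OC1=O)=O)C)<-[OH:5][B-:6]1([c:1]2ccc(cc2)F)OCCO1`

Next to palladium Pd3 sit phosphorus P2, carbon C4 of a methylated indazole, and O5, a hydroxyl oxygen that also bonds boron B6. The step reads as follows: `[Pd+:3](<-[P:2](C(C)(C)C)(C(C)(C)C)C(C)(C)C)([c:4]1c2ccc(cc2nn1C)N/C(=C1\C(C=C(C)OC1=O)=O)C)<-[OH:5][B-:6]1([c:1]2ccc(cc2)F)OCCO1>>[Pd:3]([c:1]1ccc(cc1)F)(<-[P:2](C(C)(C)C)(C(C)(C)C)C(C)(C)C)([c:4]1c2c(cc(N/C(=C3/C(=O)OC(=CC3=O)C)C)cc2)nn1C)<-[OH:5][B:6]1OCCO1`. Both energies and geometries were produced by OrbMol v2, a neural network potential. P2 belongs to tri-tert-butylphosphine. On its benzene ring the indazole carries an amino nitrogen that leads to a methyl-bearing alkene carbon, whose partner sits in a pyranedione ring, away from the metal. Boron B6 holds O5, C1 of a para-fluorophenyl group, and the oxygens of a ring built from ethylene glycol. At the start C1 is bound to B6 and already reaches the fourth site on Pd3. The para-fluorophenyl group is the one in motion. The step is an aryl transfer from boron to palladium (a transmetalation). Pd3-C1 forms and C1-B6 breaks. Only this step of the coupling was computed, starting from the bound boronate. The drawing gives only the ends of the path, and several questions remain open. How far has C1 travelled from boron to palladium at the top? Pd3-C1 passes from 2.33 Å through 2.13 Å at the top to 2.02 Å. C1-B6 is 1.64 Å at the outset and 1.98 Å at the top. What happens at boron as the aryl carbon departs? B6-O5 comes to 1.46 Å at the top, against 1.56 Å at the outset and 1.39 Å at the finish. At the top the sum of the three oxygen-boron-oxygen angles at B6 comes to 341°; it is 325° at the outset and 360° at the finish. What do the other bonds at the metal do meanwhile? Pd3-C4 stays at 1.96 Å throughout. Pd3-O5 is 2.13 Å at the outset and 2.18 Å at the top. How does the incoming carbon sit relative to the indazole carbon? The angle C4-Pd3-C1 moves from 97° at the outset to 85° at the top and to 80° at the finish. Which arrangement do the atoms around the metal take at the top? At the top the four atoms on Pd3 pair off, C1 across from P2 and O5 across from C4. The energies come from the same calculation as these geometries. The potential imitates ωB97M-V/def2-TZVPD. What does the passage cost, and where does it end? Counting starts at the starting form, with gas-phase electronic energy. The step passes over a barrier of 8.7 kcal/mol. One starting conformer stands behind the barrier. The step ends 3.8 kcal/mol below its start. Its profile also carries a return barrier of 12.5 kcal/mol.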